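Question: for the step `C[N:8]=[C:5]=[O:7].N[C:3](=O)[CH3:9]>>C[N+:8](=[C-:5][O:7][C:3](N)=O)[CH3:9]`, what would one forecast from the structures alone for the barrier, for the changing bonds at the transition state and for its position, and what does the calculation give?

The forecaster could see the two reactants, `C[N:8]=[C:5]=[O:7]` and `N[C:3](=O)[CH3:9]`, the single product `C[N+:8](=[C-:5][O:7][C:3](N)=O)[CH3:9]`, and the list of bonds that change. It could see no energy, no geometry and no bond order. The drawn structures say this. O7-C3 forms, N8-C9 forms and C9-C3 breaks. In the product N8 carries two methyl groups and a formal positive charge, C5 carries a formal negative charge, and O7 stands between C5 and C3. The reacting atoms C3, C9, N8, C5 and O7 make a ring of five atoms at the transition state.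

The forecaster reasoned that the methyl group on the amide has no leaving-group character. It thought that pulling this group off the carbonyl carbon would need a strong carbon-carbon bond to be loosened, and that the departing fragment would get hardly any stabilisation. The forecaster argued that the ring would force a poor geometry on the methyl transfer, and that the carbonyl carbon should offer only weak help to the attacking oxygen. For these reasons the forecaster expected a very large barrier. The forecaster judged the product to be a high-energy charge-separated species, so it expected a markedly uphill step. From an uphill step the forecaster inferred that the transition state should be late. It therefore expected the carbon-carbon bond to be stretched a long way there, and it expected the new carbon-oxygen bond to be largely made.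

Now the geometry of the saddle point. The calculation gives 2.07 Å for O7-C3 and 2.15 Å for N8-C9 and 2.44 Å for C9-C3 at the transition state. For the electronic side a convention is needed: by bond order is meant the Wiberg bond order in the IAO basis, by charge the IAO charge, at B3LYP-D3(BJ)/def2-SVP on the data set's geometries. The calculation gives C9-C3 with a bond order of 0.37 at the transition state, beside O7-C3 with a bond order of 0.26 and N8-C9 with a bond order of 0.36. On the breaking bond and the new bond to oxygen: at the transition state, O7-C3 is less advanced than C9-C3. On the breaking bond and the new bond to nitrogen: at the transition state, C9-C3 is further along than N8-C9. On how far each has come: C9-C3 has made 62% of its change in bond order at the transition state, O7-C3 has made 26% of its change in bond order, and N8-C9 has made 37% of its change in bond order. As an overall measure, on average the three forming and breaking bonds stand at 42% of their change in bond order. The two bonds inside the isocyanate unit change as well, and the calculation gives C5-O7 with a bond order of 1.65 and N8-C5 with a bond order of 1.87. For the methyl carbon and the carbonyl carbon it gives a charge of -0.48 e on C9 and a charge of 0.40 e on C3.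

The next question is how high the saddle point stands. For the energies, the level is B3LYP-D3/TZVP in the gas phase and the energies are given in electronic energy, unless something else is named; a barrier is counted from the separate reactants, each as the data set optimised it on its own. The saddle point and the energies, at B3LYP-D3/TZVP, come from the RGD1 data set, which assigned the saddle point to this reaction with a trained classifier and reports no path followed from it at a DFT level; ours, on the data set's geometries, are the bond orders and charges, at B3LYP-D3(BJ)/def2-SVP. The calculation gives a barrier of 104.1 kcal/mol in electronic energy at B3LYP-D3/TZVP in the gas phase (above the separate reactants, each as the data set optimised it on its own). For the balance of the two sides it gives a reaction energy in electronic energy at B3LYP-D3/TZVP in the gas phase (between the molecules of the two sides, each as the data set optimised it on its own) that comes to 41.7 kcal/mol. For the back reaction it gives a reverse barrier of 62.4 kcal/mol in electronic energy at B3LYP-D3/TZVP in the gas phase (above the product as the data set optimised it on its own).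

The verdicts come item by item. On the barrier: the blind forecast of 70.0 kcal/mol for the barrier in electronic energy at B3LYP-D3/TZVP in the gas phase (above the separate reactants, each as the data set optimised it on its own) was 34.1 kcal/mol too low. On the position of the saddle point: the blind forecast that the transition state would be late does not hold: the saddle point is central. On the new bond to oxygen: the blind forecast of 1.85 Å for O7-C3 at the transition state was 0.22 Å too short. On the breaking bond: the forecast of 2.20 Å for C9-C3 was 0.24 Å too short.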